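Read as drawn, `[N-:6]=[N+:8]=[O:1].CC(=O)[C:3]1=[CH:7]C(=O)C=CC1=O>>CC(=O)[C@:3]12C(=O)C=CC(=O)[C@H:7]1[N:6]=[N:8][O:1]2` places an acetyl group and a ring carbonyl carbon on C3, and a hydrogen and the other ring carbonyl carbon on C7, the two ends of one ring alkene. As drawn, from left to right, this step is a 1,3-dipolar cycloaddition of nitrous oxide to an alkene.

The nitrous oxide, `[N-:6]=[N+:8]=[O:1]`, is an open chain of three atoms: the terminal nitrogen N6, the central nitrogen N8 and the oxygen O1. As drawn, N6 carries the formal negative charge, N8 carries the formal positive charge, and N8 is double-bonded to each of its neighbours. The other reactant, `CC(=O)[C:3]1=[CH:7]C(=O)C=CC1=O`, is a quinone: a six-membered carbon ring with two carbonyl groups opposite each other and two carbon-carbon double bonds. One of these double bonds is C3-C7, with the acetyl group on C3; the other has a hydrogen on each of its carbons and bears no label.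

Two bonds form. O1-C3 joins the oxygen end of the chain to the carbon bearing the acetyl group, and N6-C7 joins the terminal nitrogen to the carbon bearing the hydrogen. C3-C7 drops to a single bond, and O1-N8 drops to a single bond. The nitrogen-nitrogen link is drawn as a double bond on both sides of the arrow, and the formal charges are gone in the product, `CC(=O)[C@@:3]12[O:1][N:8]=[N:6][C@@H:7]1C(=O)C=CC2=O`. New in it is a five-membered ring of O1, N8, N6, C7 and C3, fused to the six-membered carbon ring. C3 now bears O1 beside its acetyl group and has no hydrogen; C7 bears N6 and its hydrogen. Both carbons are drawn as stereocentres.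

Geometries from B3LYP-D3(BJ)/def2-SVP; on them electronic energies in the gas phase, barriers from the separated molecules. The barrier of this step: 31.1 kcal/mol at B3LYP/def2-SVP; 24.8 kcal/mol at B3LYP-D3(BJ)/def2-SVP; the move, -6.3 kcal/mol. Among the 75 steps of its class computed alike the median move is -5.7 kcal/mol; between -6.5 kcal/mol and -4.7 kcal/mol lie eight of ten: this step lies inside that span. The barrier at B3LYP/def2-SVP with the class's median added came within 1.0 kcal/mol of the barrier at B3LYP-D3(BJ)/def2-SVP in eight of ten or more of these steps: allow for as much on a next step of the class. Tried on this step: 25.4 kcal/mol expected, 24.8 kcal/mol found at B3LYP-D3(BJ)/def2-SVP: off by 0.6 kcal/mol, inside the allowance.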